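The question is which bonds the step `O=[S@:5]1[CH2:9][CH:7]=[CH:6][C@H:3](c2ccc(Cl)cc2)[O:8]1>>O=[S:5]=[O:8].Clc1ccc(/[CH:3]=[CH:6]/[CH:7]=[CH2:9])cc1` changes, where this step stands within its class, and what margin a further step of that class calls for.

In the reactant `O=[S@:5]1[CH2:9][CH:7]=[CH:6][C@H:3](c2ccc(Cl)cc2)[O:8]1`, C3 bears a hydrogen and a para-chlorophenyl group and is joined to O8 and to the alkene carbon C6. S5 is joined to O8, bears an exocyclic oxo oxygen and is bonded to the methylene carbon C9, and C9 is joined to the alkene carbon C7.

The step drawn here, read from left to right, is a retro-hetero-Diels-Alder loss of sulfur dioxide from a sultine to a diene.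

The sultine is a six-membered ring of one sulfur, one oxygen and four carbons. C3 and S5 are both drawn as stereocentres. The product side holds two separate molecules. One is sulfur dioxide, `O=[S:5]=[O:8]`, in which S5 carries O8 and the oxo oxygen. The other is the diene `[CH2:9]=[CH:7]/[CH:6]=[CH:3]/c1ccc(Cl)cc1`, an open chain of the four carbons C3, C6, C7 and C9, with the para-chlorophenyl group on C3 and a methylene end at C9. Two bonds break: C9-S5 and C3-O8. No bond joins atoms that were apart in the reactant. C6-C3 rises to a double bond, drawn trans, and C9-C7 rises to a double bond, while C7-C6 drops to a single bond and O8-S5 rises to a double bond.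

Electronic energies in the gas phase are used throughout; one set of geometries, optimised at B3LYP-D3(BJ)/def2-SVP, serves both levels; by reaction energy is meant the difference between the separate, relaxed molecules of the two sides. The reaction energy of this step is 1.8 kcal/mol at B3LYP/def2-SVP, 9.4 kcal/mol at B3LYP-D3(BJ)/def2-SVP, a shift of +7.6 kcal/mol. Within the class, over 326 counted steps, the median shift is +7.7 kcal/mol and eight of ten fall between +6.0 kcal/mol and +8.9 kcal/mol; this step is among those counted and lies inside that span. As to a further step of the class, the estimate of the reaction energy at B3LYP-D3(BJ)/def2-SVP is the value at B3LYP/def2-SVP plus 7.7 kcal/mol, allowing 1.7 kcal/mol, as far as that span reaches from the median; what the margin covers is the shift's spread among the counted steps, not the error of either level. On this step: 1.8 kcal/mol plus 7.7 kcal/mol gives 9.5 kcal/mol, where B3LYP-D3(BJ)/def2-SVP gives 9.4 kcal/mol; 0.1 kcal/mol apart, inside the margin.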